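Look at the two atoms that end up joined, and at what each of them carries in the drawing: `C/[CH:5]=[CH:7]/[CH-:2][N+:1]#[C:4]c1ccccc1F>>C[C@@H:5]1[CH:7]=[CH:2][N:1]=[C:4]1c1ccccc1F`. As drawn, from left to right, this step is a 1,5-electrocyclisation of a C-vinyl nitrile ylide.

What sits on C4? You find a phenyl ring with a fluorine on the ring carbon next to the point of attachment, and C4 is also the carbon end of the triple bond to nitrogen. What sits on C5? You find a methyl group and one hydrogen, and C5 is the end of the vinyl group, joined by its double bond to C7. Where are the charges? The negative charge stands on C2 and the positive charge on N1. The left side is an open chain that carries this pair of formal charges.

And the right side? It is a neutral molecule built on a five-membered ring of four carbons and one nitrogen. Which bond is new? C4-C5 forms and closes that ring. Which bonds are gone? No bond breaks as drawn. C7-C5 drops to a single bond, and C2-C7 rises to a double bond. The carbon-nitrogen triple bond of the left side is a double bond on the right, and both formal charges are gone. C5 now holds its methyl group as a stereocentre, drawn in one definite configuration.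

Energies, geometries and harmonic frequencies alike come from B3LYP-D3(BJ)/def2-SVP, gas phase; each reaction energy is the difference between the reactant and the product, each at its lowest located minimum: what the product side has, less what the reactant side has; the class is one in which one molecule becomes another; free energies are for ideal gases at 298.15 K, each species at 1 atm; the entropy term of a correction is minus that temperature times the change of entropy, so a loss of entropy gives it a plus sign. This step has an electronic reaction energy of -40.3 kcal/mol; in free energy it stands at -35.2 kcal/mol: a correction of +5.1 kcal/mol. Of this correction +1.4 kcal/mol is zero-point energy and thermal enthalpy and +3.7 kcal/mol the entropy term. Class aside, over 17,607 computed steps in which one molecule becomes another, none larger than 26 non-hydrogen atoms, the corrections have +0.1 kcal/mol as their median, and four in five of them lie from -1.6 kcal/mol to +3.1 kcal/mol; a step of an unknown class can go by the rule by the count of molecules: its electronic reaction energy alone, with a margin of 3.0 kcal/mol. In this class by itself 145 steps are counted: a median correction of +3.6 kcal/mol, with four in five from +2.8 kcal/mol to +4.8 kcal/mol; this step lies over that range. On a further step of the class the estimate of the reaction energy in free energy is its electronic reaction energy plus 3.6 kcal/mol, with a margin of 1.2 kcal/mol, that range's farthest reach from its median, which covers at least four in five of the counted steps; it is the correction's spread that the margin measures: how accurate the reaction energy is at this level is another matter. Here the rule by the count of molecules leaves -40.3 kcal/mol as it stands, and the calculation gives -35.2 kcal/mol: a gap of 5.1 kcal/mol, outside that rule's margin of 3.0 kcal/mol. By the class's rule the estimate is -40.3 kcal/mol plus 3.6 kcal/mol, or -36.7 kcal/mol: a gap of 1.5 kcal/mol to the computed -35.2 kcal/mol, outside that rule's margin of 1.2 kcal/mol; of the two the class's rule lands nearer. This step's electronic reaction energy is better taken from ωB97M-V/def2-TZVP, which on the same geometries gives -49.0 kcal/mol.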